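`CC(=O)[C:7]1=[C:2](C)[C@@H:1]2CC[C@H:4]1[C:6]2=[O:8]>>CC(=O)[C:7]1=[CH:4]CC[CH:1]=[C:2]1C.[C-:6]#[O+:8]`

`COC(=O)O[C:7]1=[C:2](C)[C@H:1]2CC[C@@H:4]1[C:6]2=[O:8]>>COC(=O)O[C:7]1=[CH:4]CC[CH:1]=[C:2]1C.[C-:6]#[O+:8]`

One class holds both reactions shown: taken from left to right as drawn, either one is a cheletropic loss of carbon monoxide from a cyclic ketone to a diene.

The single change between the two structures stands on C7: the acetyl member carries an acetyl group there, bonded through its carbonyl carbon, and the methoxycarbonyloxy member carries a methoxycarbonyloxy group, bonded through an oxygen atom. On the left-hand side of each reaction stands one bicyclic ketone: a six-membered carbocycle holding the C2-C7 double bond, with the carbonyl carbon C6 as a one-atom bridge between C1 and C4. On the right-hand side of each stand two molecules: a monocyclic six-membered diene, and carbon monoxide made up of C6 and O8. The bonds that change are the same for both members. C1-C6 and C4-C6 break. C1-C2 rises to a double bond, C7-C4 rises to a double bond, and C2-C7 drops to a single bond. C6-O8, drawn double on the left-hand side, is drawn triple on the right-hand side. The changed group stays on C7 on both sides, so it sits on an atom whose bonds change, and that atom stands next to C4, one of the two carbons that lose their bond to C6.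

What is compared throughout is the electronic reaction energy at B3LYP-D3(BJ)/def2-SVP; right-hand side less left-hand side, taken between the separate, relaxed molecules of the two sides: that is either member's reaction energy; which member has the lower, that is the more negative, reaction energy is said only for differences above 1.0 kcal/mol; the same structures, those optimised in the gas phase, are used in both media.

For the reaction energy in the gas phase the calculation returns 14.6 kcal/mol for the acetyl member and 12.2 kcal/mol for the methoxycarbonyloxy member: the methoxycarbonyloxy member is lower in reaction energy by 2.4 kcal/mol.

In a conductor-like polarizable continuum model of acetonitrile the reaction energy of the acetyl member is 16.7 kcal/mol and that of the methoxycarbonyloxy member 14.5 kcal/mol; the methoxycarbonyloxy member's reaction energy is the lower of the two, by 2.2 kcal/mol.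

Subtracting the acetyl member's reaction energy from the methoxycarbonyloxy member's gives the energy of a formal exchange: the methoxycarbonyloxy member's reaction forwards, the acetyl member's backwards.

The shifts from the gas phase to the conductor-like model of acetonitrile are +2.1 kcal/mol (the acetyl member) and +2.3 kcal/mol (the methoxycarbonyloxy member); with its sign, the difference is -2.4 kcal/mol before and -2.2 kcal/mol after the change, 0.2 kcal/mol apart.

For this class the count runs over 320 pairs, which draw on 264 reactions: the median sizes are 2.3 kcal/mol for the shift of a reaction energy and 0.4 kcal/mol for the change of a difference; in eight pairs out of ten the change stays at 0.9 kcal/mol or less; a lower member is named in the gas phase in 192 pairs; in the conductor-like model of acetonitrile that member stays lower in 175, gives way in none, and the call is too close in 17; this pair was itself counted.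

If the pair is a new one of this class, carry the difference in the gas phase over unchanged; eight times out of ten the difference in the conductor-like model of acetonitrile lies within 0.9 kcal/mol of that; the ranking is kept in 175 of 192 ranked pairs; the 0.4 kcal/mol of a difference compares with 2.3 kcal/mol for a reaction energy on its own: at least double; agreement between the two settings is counted; the accuracy of the continuum model is a separate matter.

In this pair the difference changes by 0.2 kcal/mol, within the rule's 0.9 kcal/mol; the ranking is the same both times: the methoxycarbonyloxy member lies lower in the gas phase and in the conductor-like model of acetonitrile.

How often such an estimate holds was counted on some computed cases of the class; for further cases it may hold less often.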